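Start from what is drawn: `CS[C:4](=[S:8])[O:9][c:5]1ccc(COC(C)=O)cc1>>CS[C:4]([S:8][c:5]1ccc(COC(C)=O)cc1)=[O:9]`. C4 carries a sulfur with a methyl group, the doubly bound S8 and the singly bound O9. O9 links C4 to C5 of a benzene ring, and a methylene acetate group stands para to C5. As drawn, from left to right, this step is a 1,3 shift of an aryl group from oxygen to sulfur in O-aryl thiono compounds.

What has to change? C5-S8 forms and C5-O9 breaks. O9-C4 rises to a double bond and C4-S8 drops to a single bond. Does one saddle point connect the two ends? The path runs in one stage, through a structure with a single imaginary frequency of 564i cm-1.

How long are the two bonds at C5 there? The optimised structure has 2.31 Å for C5-S8 and 1.87 Å for C5-O9 at the transition state. The yardsticks are C5-O9 at 1.39 Å at the reactant end of the path and C5-S8 at 1.78 Å at the product end of the path.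

How far has each bond come? Charges are IAO charges and bond orders are Wiberg bond orders in the IAO basis, at B3LYP-D3(BJ)/def2-SVP. C5-S8 has made 51% of its change in bond order at the transition state, and C5-O9 has made 55% of its change in bond order. C5-O9 and C5-S8 are about equally far along at the transition state. And where between the two ends does this structure lie? The saddle point is central.

What happens to the charge on the two atoms that trade places at C5? The calculation has O9 with a charge of -0.29 e at the reactant end of the path and O9 with a charge of -0.37 e at the transition state. For the other atom it has S8 with a charge of -0.15 e at the reactant end of the path and S8 with a charge of -0.04 e at the transition state.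

How high is the pass, then? Here the level is ωB97M-V/def2-TZVP//B3LYP-D3(BJ)/def2-SVP in the gas phase, energies are told in electronic energy and a barrier is measured from the reactant at its lowest located minimum, save where something else is named. This step carries a barrier that comes to 41.4 kcal/mol above the reactant at its lowest located minimum, in electronic energy at ωB97M-V/def2-TZVP//B3LYP-D3(BJ)/def2-SVP in the gas phase. And where does it end? The computed answer is a reaction energy that comes to -14.7 kcal/mol between the reactant and the product, each at its lowest located minimum, in electronic energy at ωB97M-V/def2-TZVP//B3LYP-D3(BJ)/def2-SVP in the gas phase.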